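`N#C[C:2]([CH:7]=[CH2:8])=[CH2:4].N#C[C:9]#[C:6]C#N`

The question is which bonds change between the labelled atoms in this step, and what the calculation gives for its barrier and for a next step of its class.

A cyano group sits on C2 of the diene `N#C[C:2]([CH:7]=[CH2:8])=[CH2:4]`, and C2 is bonded to both C4 and C7. The alkyne `N#C[C:9]#[C:6]C#N` bears one cyano group on C9 and one on C6, and it carries no hydrogen. The product as drawn is `N#C[C:2]1=[CH:7][CH2:8][C:9](C#N)=[C:6](C#N)[CH2:4]1`. The step drawn here, read from left to right, is a Diels-Alder reaction with an alkyne as the dienophile.

The carbon chain of the diene runs C4, C2, C7, C8. C4 and C8 are its two ends, each a methylene carbon with two hydrogens and no substituent. C2 carries the cyano group and no hydrogen, and C7 carries one hydrogen. As drawn, C2-C4 and C8-C7 are double bonds, and C7-C2 is the single bond between them. In the alkyne, C9-C6 is a triple bond.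

Two bonds form. C8-C9 is a new bond from one end of the diene to one alkyne carbon, and C4-C6 is a new bond from the other end to the other alkyne carbon. Four bonds keep their atoms and change their order. C2-C4 drops to a single bond, C8-C7 drops to a single bond, C7-C2 rises to a double bond, and C9-C6 drops from a triple to a double bond. The three cyano groups keep their carbon-nitrogen triple bonds.

What is new in the product is a ring of six carbons, closed by C8-C9 and C4-C6, with two double bonds in it and cyano groups on C2, C9 and C6.

Gas phase, electronic energies, barriers from the separated molecules; the geometries come from B3LYP-D3(BJ)/def2-SVP. Between B3LYP/def2-SVP and B3LYP-D3(BJ)/def2-SVP this step's barrier moves by -8.2 kcal/mol: from 22.0 kcal/mol to 13.8 kcal/mol. For that change the class's median is -8.5 kcal/mol over 78 steps computed alike; eight of ten lie between -9.8 kcal/mol and -7.3 kcal/mol; this step lies inside that span. What to allow for on a next step of this class computed alike: 1.3 kcal/mol around the barrier at B3LYP/def2-SVP with the class's median added, as in eight of ten or more of these steps. On this step itself 22.0 kcal/mol with the median added gives 13.5 kcal/mol, 0.3 kcal/mol from the 13.8 kcal/mol at B3LYP-D3(BJ)/def2-SVP: within that allowance; without the median added the miss is 8.2 kcal/mol; this step is itself among the 78 steps counted.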